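On the left of the drawing, an aldehyde group sits at one end of a short chain and a carbon-nitrogen double bond with two amino groups sits at the other, with one methylene carbon between them: `N/[N:9]=[C:5](\N)[CH2:3][CH:6]=O>>N[N:9]([CH:6]=O)[C:5](N)=[CH2:3]`. The steps of its class are taken from two public data sets and computed anew: those in which the same pattern of bonds between the same elements forms, breaks and changes in order.

Start with the reactant, `N/[N:9]=[C:5](\N)[CH2:3][CH:6]=O`. C6 is the aldehyde carbon: it bears one hydrogen and a double bond to oxygen, and it is tied to the rest of the molecule through C3. C3 is the methylene carbon, with two hydrogens, joined to C6 on one side and to C5 on the other. C5 carries an amino group and is double-bonded to N9. N9 carries the second amino group, through a nitrogen-nitrogen single bond.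

Read as a synthetic chemist reads it, this is a formyl group shifting from a carbon to a nitrogen, with C5 between the two. The C3-C6 bond breaks and the new C6-N9 bond forms, and C6 keeps its hydrogen and its oxygen. C3-C5 rises to a double bond, and C5-N9 drops to a single bond. The drawing shows every hydrogen staying on the atom that held it, and both amino groups stay on their atoms. At the saddle point, C3, C5, N9 and C6 form a ring of four atoms. In the product, `[CH2:3]=[C:5](N)[N:9](N)[CH:6]=O`, N9 bears the formyl group as well as its amino group and its link to C5, and C5 bears its amino group and the new double bond to C3, a methylene end.

Barriers from the minimum at the reactant end of the path, in electronic energy, in the gas phase, on geometries optimised at B3LYP-D3(BJ)/def2-SVP. The barrier of this step: 34.4 kcal/mol at B3LYP/def2-SVP; 34.3 kcal/mol at B3LYP-D3(BJ)/def2-SVP; the move, -0.1 kcal/mol. Eight of ten of the 282 steps of its class computed alike show a move between -0.8 kcal/mol and +0.5 kcal/mol, with a median of -0.1 kcal/mol: this step lies inside that span. The class's median move, -0.1 kcal/mol, is small: what counts on a next step of this class computed alike is the allowance: the barrier at B3LYP/def2-SVP with the median added came within 0.7 kcal/mol of the barrier at B3LYP-D3(BJ)/def2-SVP in eight of ten or more of these steps. On this step itself 34.4 kcal/mol with the median added gives 34.3 kcal/mol, 0.0 kcal/mol from the 34.3 kcal/mol at B3LYP-D3(BJ)/def2-SVP: within that allowance; with nothing added the two barriers lie 0.1 kcal/mol apart; this step is itself among the 282 steps counted.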